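`C/[N+:8]([CH2-:9])=[CH:7]/c1ccccc1.Cl[C:2]#[CH:3]`

Five atoms make up the ring in which the bonds change: C7, N8 and C9 from one partner, C2 and C3 from the other. As someone who makes molecules, I want that ring on the page before any number.

The reaction as drawn is `C/[N+:8]([CH2-:9])=[CH:7]/c1ccccc1.Cl[C:2]#[CH:3]>>C[N:8]1[CH2:9][CH:3]=[C:2](Cl)[C@H:7]1c1ccccc1`.

As drawn, from left to right, this step is a 1,3-dipolar cycloaddition of an azomethine ylide to an alkyne.

Here is what the drawing tells me. In the ylide `C/[N+:8]([CH2-:9])=[CH:7]/c1ccccc1`, N8 carries a methyl group and a positive charge, C9 is a methylene end with a negative charge, and C7 carries one hydrogen and the phenyl ring. N8 is drawn double to C7. In the alkyne `Cl[C:2]#[CH:3]`, C2 bears the chlorine and C3 bears the hydrogen.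

Two bonds form: C7-C2 and C9-C3. So the carbon with the phenyl ring ends up joined to the carbon with the chlorine, and the methylene end ends up joined to the carbon with the hydrogen. C7-N8 drops to a single bond. C2-C3, triple in the alkyne, is drawn double in the product `C[N:8]1[CH2:9][CH:3]=[C:2](Cl)[C@H:7]1c1ccccc1`. Going round that product ring, one meets N8, C9, C3, C2 and C7, and then N8 again. The phenyl ring on C7, the methyl group on N8 and the chlorine on C2 all stay where they are drawn, and C7 is a stereocentre in the product as drawn. The drawing says nothing about how high the climb is, where its top lies, or how the two new bonds share the work.

Unless something else is named, an energy here is an electronic energy at B3LYP-D3(BJ)/def2-SVP in the gas phase, and a barrier is counted from the complex of the two partners. The bond orders are of Wiberg's kind, in the IAO basis.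

In the calculation, the carbons to watch are C7 with C2 and C9 with C3: at 1% of the stretch of the path in which the bonds change the electronic energy at B3LYP-D3(BJ)/def2-SVP in the gas phase is 2.6 kcal/mol above the complex of the two partners, with C7-C2 at 2.81 Å (bond order 0.06), C9-C3 at 2.75 Å (0.07).

Where does the transition state lie? The transition state is reached at 22% of the stretch of the path in which the bonds change.

How high is that top? Here the calculation gives a 4.5 kcal/mol barrier above the complex of the two partners, in electronic energy at B3LYP-D3(BJ)/def2-SVP in the gas phase. Right beside it stands a 5.5 kcal/mol barrier above the complex of the two partners, in electronic energy at ωB97M-V/def2-TZVP//B3LYP-D3(BJ)/def2-SVP in the gas phase.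

How far have C7-C2 and C9-C3 come at the transition state? At the transition state the two forming bonds stand, on average, at 17% of their change in bond order; under 40% counts as early and over 60% as late, so it is early; the per cent of the stretch measures something else, the place on the way.

Look again at the same carbons, C7, C2, C9 and C3: at 26% of the stretch of the path in which the bonds change the electronic energy at B3LYP-D3(BJ)/def2-SVP in the gas phase is 4.4 kcal/mol above the complex of the two partners, with C7-C2 at 2.52 Å (bond order 0.19), C9-C3 at 2.46 Å (0.24). The point at 26% of that stretch is not the path's end: its energy stands 88.0 kcal/mol above the minimum at the product end of the path. The step has a reaction energy between the minima at the two ends of the path, in electronic energy at B3LYP-D3(BJ)/def2-SVP in the gas phase that comes to -83.6 kcal/mol.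

Do C9-C3 and C7-C2 change together or one after the other? Along the path C9-C3 and C7-C2 change together. Bond by bond, C7-C2 has made half of its change by 51% of the stretch of the path in which the bonds change, and C9-C3 has made half of its change by 47% of that stretch.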